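We start with what is drawn on the board: `FC(F)(F)[C:8]([CH:9]=[CH2:2])=[CH2:1].Fc1cc(F)cc(C[CH:3]=[O:6])c1>>Fc1cc(F)cc(C[C@H:3]2[CH2:2][CH:9]=[C:8](C(F)(F)F)[CH2:1][O:6]2)c1`. On the left, the trifluoromethyl group stands on C8, and C8 is joined to the methylene end C1. Its other neighbour, C9, carries a hydrogen and is joined to the methylene end C2. The partner is an aldehyde: C3 carries a hydrogen and the oxygen O6, and a methylene link ties it to a benzene ring with two fluorine atoms.

Now we read across the arrow. C2-C3 is a new bond and C1-O6 is a new bond, so two bonds form and the product holds a ring of six atoms. C3-O6 drops to a single bond, C2-C9 drops to a single bond, C8-C1 drops to a single bond, and C9-C8 rises to a double bond.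

The step drawn here, read from left to right, is a hetero-Diels-Alder reaction of a diene with a heterodienophile.

We take the saddle point and the minima on both sides as optimised at B3LYP-D3(BJ)/def2-SVP in gas phase, and every other level on our board is a single point on those structures. At the saddle point the reacting atoms form a ring of six atoms, and the shape is endo.

So we have three questions to write up. How high is this saddle point? How far apart do the two sides of the arrow lie? And what becomes of those numbers when we keep the structures and swap the level?

Energies are given in electronic energy at B3LYP-D3(BJ)/def2-SVP in the gas phase and a barrier is counted from the separated molecules, unless something else is named. For this step the calculation finds a 14.8 kcal/mol barrier in electronic energy above the separated molecules at B3LYP-D3(BJ)/def2-SVP in the gas phase. Across the arrow we have a -29.9 kcal/mol reaction energy in electronic energy between the separate, relaxed molecules of the two sides at B3LYP-D3(BJ)/def2-SVP in the gas phase.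

Let us take the same functional with another basis set. There the saddle point comes out with a 19.5 kcal/mol barrier in electronic energy above the separated molecules at B3LYP-D3(BJ)/def2-TZVP//B3LYP-D3(BJ)/def2-SVP in the gas phase. Across the arrow, the same single point has a -23.3 kcal/mol reaction energy in electronic energy between the separate, relaxed molecules of the two sides at B3LYP-D3(BJ)/def2-TZVP//B3LYP-D3(BJ)/def2-SVP in the gas phase. Set against B3LYP-D3(BJ)/def2-SVP, B3LYP-D3(BJ)/def2-TZVP//B3LYP-D3(BJ)/def2-SVP raises the barrier, counted from the separated molecules, by 4.7 kcal/mol; both barriers are in electronic energy in the gas phase.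

Now we hold that basis set and turn to another functional. What stands on the board then? We write down a 16.2 kcal/mol barrier in electronic energy above the separated molecules at PBE0-D3(BJ)/def2-TZVP//B3LYP-D3(BJ)/def2-SVP in the gas phase, and beside it a -33.7 kcal/mol reaction energy in electronic energy between the separate, relaxed molecules of the two sides at PBE0-D3(BJ)/def2-TZVP//B3LYP-D3(BJ)/def2-SVP in the gas phase. Set against B3LYP-D3(BJ)/def2-SVP, PBE0-D3(BJ)/def2-TZVP//B3LYP-D3(BJ)/def2-SVP raises the barrier, counted from the separated molecules, by 1.4 kcal/mol; both barriers are in electronic energy in the gas phase.

One level remains, with a functional and a basis set that are both new to us. Here the saddle point has a 16.9 kcal/mol barrier in electronic energy above the separated molecules at M06-2X/6-31G(d)//B3LYP-D3(BJ)/def2-SVP in the gas phase, and the two sides of the arrow have a -35.8 kcal/mol reaction energy in electronic energy between the separate, relaxed molecules of the two sides at M06-2X/6-31G(d)//B3LYP-D3(BJ)/def2-SVP in the gas phase. Set against B3LYP-D3(BJ)/def2-SVP, M06-2X/6-31G(d)//B3LYP-D3(BJ)/def2-SVP raises the barrier, counted from the separated molecules, by 2.1 kcal/mol; both barriers are in electronic energy in the gas phase.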